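In `C1CC12[CH:2]=[CH:6][CH:3]=[CH:5]2.C[C:1](C1CC1)=[S:4]>>C[C@@:1]1(C2CC2)[C@@H:2]2C3(CC3)[C@@H:5]([CH:3]=[CH:6]2)[S:4]1` the bonds to be made are C2-C1 and C5-S4; the double bonds C2-C6, C3-C5 and C1-S4 each drop to a single bond, and C6-C3 rises to a double bond. As drawn, from left to right, this step is a hetero-Diels-Alder reaction of a diene with a thiocarbonyl compound. The diene `[CH:6]1=[CH:2]C2([CH:5]=[CH:3]1)CC2` is a five-membered carbon ring with C2-C6 and C3-C5 as its double bonds, and C6-C3 is the single bond between them. C2 and C5 are the diene ends; each bears one hydrogen and is bonded to the fifth ring atom, a spiro carbon that also belongs to a cyclopropane ring. The thiocarbonyl compound `C[C:1](=[S:4])C1CC1` has C1 double-bonded to S4, and C1 bears a methyl group and a cyclopropyl group. The product `C[C@:1]1(C2CC2)[S:4][C@@H:5]2[CH:3]=[CH:6][C@H:2]1C21CC1` contains a new six-membered ring of C1, C2, C6, C3, C5 and S4, bridged across C2 and C5 by the spiro carbon. C1 now bears C2 and S4 beside its methyl and cyclopropyl groups, and S4 links C1 to C5. Electronic energies in the gas phase, barriers from the separated molecules; both levels on geometries from B3LYP-D3(BJ)/def2-SVP. Between B3LYP-D3(BJ)/def2-SVP and ωB97M-V/def2-TZVP this step's barrier moves by +5.4 kcal/mol: from 7.6 kcal/mol to 13.0 kcal/mol. In its class 148 steps are computed alike, median move +6.1 kcal/mol; eight of ten are found in the span from +3.9 kcal/mol to +7.2 kcal/mol: this step lies inside that span. For a next step computed alike, put the ωB97M-V/def2-TZVP barrier at the B3LYP-D3(BJ)/def2-SVP barrier plus the class's median, allowance 2.2 kcal/mol: eight of ten or more of the counted steps lay inside. 5.4 kcal/mol is this step's miss with nothing added, 0.7 kcal/mol its miss with the median added (7.6 kcal/mol gives 13.7 kcal/mol, against 13.0 kcal/mol at ωB97M-V/def2-TZVP); the second is within the allowance. This step belongs to the 148 steps counted.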